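Two bonds have to be made or broken in `CC[C:4]#[C:9][CH2:1][O:6][S@@:5](=O)CC>>CC[C:4](=[C:9]=[CH2:1])[S:5](=O)(CC)=[O:6]`: C4-S5 has to be made and C1-O6 has to be broken. As drawn, from left to right, this step is a [2,3] rearrangement of a propargyl sulfinate to an allenyl sulfone. The reactant is an open chain. S5 carries an ethyl group, an unlabelled doubly bonded oxygen and the singly bonded O6, and its configuration is specified in the drawing. O6 is joined to C1, a methylene carbon, and C1 is joined to C9, one end of the carbon-carbon triple bond. The other end of that triple bond, C4, carries an ethyl group and has no bond to sulfur. C4-S5 forms at this carbon, C1-O6 breaks, and O6 remains on sulfur. C4-C9 drops to a double bond, C9-C1 rises to a double bond, and O6-S5 rises to a double bond. New in the product is an allene running from C4 through C9 to C1, now a terminal methylene; C4 bears the ethyl group and the sulfur, and S5 bears two doubly bonded oxygens, an ethyl group and C4. Gas phase, electronic energies, barriers from the reactant at its lowest located minimum; the geometries come from B3LYP-D3(BJ)/def2-SVP. The barrier of this step: 37.1 kcal/mol at M06-2X/def2-TZVP; 34.4 kcal/mol at ωB97M-V/def2-TZVP; the move, -2.7 kcal/mol. In its class 85 steps are computed alike, median move -2.7 kcal/mol; eight of ten are found in the span from -3.8 kcal/mol to -1.9 kcal/mol: this step lies inside that span. The class's median added to the barrier at M06-2X/def2-TZVP estimates the barrier at ωB97M-V/def2-TZVP for a next step computed alike, 1.1 kcal/mol being the allowance: for eight of ten or more of the counted steps the allowance was enough. Left as they are, this step's two barriers are 2.7 kcal/mol apart; the sum with the median is 34.4 kcal/mol, 0.0 kcal/mol the distance left: within the allowance. This step belongs to the 85 steps counted.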